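The forecaster could see the drawn structures, the list of bonds that change, and the method and medium that were to be used; it could see no length, no bond order and no energy. The reactant is `O=[CH:2][C@@H:3](O)[CH2:4][CH2:7]O`, a chain in which the aldehyde carbon C2 is bonded to the hydroxyl-bearing carbon C3, C3 to the methylene carbon C4, and C4 to the hydroxymethyl carbon C7. The products are `O[CH:3]=[CH2:4]` and `O=[CH:2][CH2:7]O`. Between the two drawings C3-C2 breaks, C7-C4 breaks, and C7-C2 forms, while C3-C4 rises to a double bond. The reacting atoms C2, C3, C4 and C7 form a ring of four atoms at the saddle point.

From that ring the forecaster reasoned toward the barrier. It reasoned that an exchange of carbon-carbon bonds among four centres should suffer from poor orbital overlap. The forecaster thought that the hydroxyl group on C3 would support the developing double bond, and that the carbonyl group would make C2 receptive to the incoming C7. In the forecaster's view these helps would not remove the handicap of the four-centre arrangement, so it expected a barrier above what six-centre processes require. On the geometry, the forecaster expected both breaking bonds to be stretched well beyond their normal lengths at the transition state. On the position, the forecaster reasoned that bond making and bond breaking would balance and that the products would not be greatly stabilised against the reactant, so the transition state should be central.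

The RGD1 data set reports no path followed from this saddle point at a DFT level; it assigned the saddle point to this reaction with a trained classifier. The saddle point and the energies are the set's: electronic energies at B3LYP-D3/TZVP in the gas phase, each side as the set optimised it, each molecule on its own. Ours, at B3LYP-D3(BJ)/def2-SVP on the set's geometries, are the bond orders (Wiberg, IAO basis) and the IAO charges.

The geometry comes before the energies. At the saddle point the calculation gives 1.96 Å for C7-C2 and 1.70 Å for C3-C2 and 2.34 Å for C7-C4 at the transition state. The two breaking bonds can be set side by side: C3-C2 at the transition state, 1.70 Å, is shorter than C7-C4, 2.34 Å. The bond orders describe the same picture, with a C7-C2 bond order of 0.49 at the transition state and a C3-C4 bond order of 1.20, and for the breaking pair the bond order of C3-C2 at the transition state, 0.63, is larger than that of C7-C4, 0.24. Expressed as shares of each bond's change, C7-C4 stands at 76% of its change in bond order at the transition state, C7-C2 stands at 50% of its change in bond order, and C3-C2 stands at 35% of its change in bond order. For the ring as a whole, on average the three forming and breaking bonds stand at 53% of their change in bond order, and the calculation gives a synchronicity of 0.79 at the transition state. The charges on the ring atoms show C2 with a charge of 0.20 e at the transition state and C4 with a charge of -0.20 e.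

The energies are three. For the forward direction the calculation gives a 93.7 kcal/mol barrier above the reactant. The two sides differ by a reaction energy of 23.8 kcal/mol. For the back reaction the calculation gives a reverse barrier above the separate products that comes to 69.9 kcal/mol.

The verdicts can now be taken item by item. On the height of the barrier: the blind forecast of 68.0 kcal/mol for the barrier was 25.7 kcal/mol too low. On the bond between the aldehyde carbon and the carbinol carbon: the blind forecast of 2.15 Å for C3-C2 at the transition state was 0.45 Å too long. On the bond to the hydroxymethyl carbon: the forecast of 2.20 Å for C7-C4 was 0.14 Å too short, which counts as a hit. On the position of the saddle point: the blind forecast that the transition state would be central holds: the transition state is central.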